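`[N-:8]=[N+:4]=[O:6].CC(C)(C)O/[CH:9]=[CH:3]\C>>CC(C)(C)O[C@@H:9]1[N:8]=[N:4][O:6][C@@H:3]1C`

`[N-:8]=[N+:4]=[O:6].C/[CH:3]=[CH:9]\CC#N>>C[C@H:3]1[O:6][N:4]=[N:8][C@H:9]1CC#N`

As drawn, from left to right, either reaction is a 1,3-dipolar cycloaddition of nitrous oxide to an alkene.

In both reactions the dipole is the same molecule, nitrous oxide, a chain of three atoms with N4 in the middle, N8 at one end and O6 at the other, drawn with a negative formal charge on N8 and a positive one on N4. The partner in both is an alkene whose double bond joins C3 and C9. C3 carries a methyl group and one hydrogen, C9 carries one hydrogen and the group that varies, and these two groups are drawn cis across the double bond. Two bonds form, O6-C3 and N8-C9. O6-N4 and C3-C9 each drop to a single bond, and no bond breaks as drawn. N8-N4 is drawn double on both sides. The one group that is changed stands on C9, an atom that gains a bond: the tert-butoxy member has the oxygen of a tert-butoxy group bonded to C9, and the cyanomethyl member has a methylene carbon there, which bears the cyano group. Each product is a neutral five-membered ring, closed through O6, N4, N8, C9 and C3, that keeps the methyl group on C3 and the tert-butoxy or cyanomethyl group on C9.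

Every barrier below is an electronic energy at B3LYP-D3(BJ)/def2-SVP; the two barriers have the same kind of zero: the separated molecules; gaps of 1.0 kcal/mol or less are left uncalled; each structure is the one optimised in the gas phase, with the solvent model added by a single-point calculation.

The tert-butoxy member comes to a barrier of 24.3 kcal/mol in the gas phase, the cyanomethyl member to one of 22.3 kcal/mol; the gap is 2.0 kcal/mol, and the lower barrier is the cyanomethyl member's.

In a conductor-like polarizable continuum model of acetonitrile the calculation gives 24.5 kcal/mol for the tert-butoxy member and 22.9 kcal/mol for the cyanomethyl member; the cyanomethyl member's is the lower by 1.6 kcal/mol.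

The barriers move by +0.2 kcal/mol for the tert-butoxy member and by +0.6 kcal/mol for the cyanomethyl member between the gas phase and the conductor-like model of acetonitrile; taken as the cyanomethyl member's barrier less the tert-butoxy member's, the gap is -2.0 kcal/mol in the gas phase and -1.6 kcal/mol in the conductor-like model of acetonitrile, a move of 0.4 kcal/mol.

With 214 pairs of 201 reactions of this class counted, 0.4 kcal/mol is the median size of a barrier's move and 0.5 kcal/mol that of a gap's; eight of ten gaps move by 1.0 kcal/mol or less; the order that is called in the gas phase, in 120 pairs, stands in the conductor-like model of acetonitrile in 108, is turned round in none and is too close to call in 12; the count takes in this pair too.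

For a further pair of this class, the gap in the gas phase stands for the gap in the conductor-like model of acetonitrile, give or take 1.0 kcal/mol in eight cases of ten; a barrier's own median move, 0.4 kcal/mol, does not exceed a gap's 0.5 kcal/mol; what is counted is what the change of medium does to a pair's gap, not the error of the continuum model.

Here the gap moves by 0.4 kcal/mol, which is within the allowance of 1.0 kcal/mol; and the order stands: the lower barrier is the cyanomethyl member's in the gas phase and in the conductor-like model of acetonitrile.

How often such an estimate holds was counted on some computed cases of the class; for further cases it may hold less often.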